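`COC(=O)c1ccc(/[CH:4]=[CH:2]\[CH2:8][N:6]=[N+:9]=[N-:7])cc1`

Bonds to make and break here, N7-C4 and N6-C8, as drawn in `COC(=O)c1ccc(/[CH:4]=[CH:2]\[CH2:8][N:6]=[N+:9]=[N-:7])cc1>>COC(=O)c1ccc([C@H:4]([CH:2]=[CH2:8])[N:7]=[N+:9]=[N-:6])cc1`.

The step drawn here, read from left to right, is a [3,3]-sigmatropic shift of an allylic azide (Winstein rearrangement).

Left side: a methyl benzoate whose ring carries, para to the ester group, an unbranched chain of three carbons ending in an azide. C4 is the benzylic carbon, joined to the ring and double-bonded to C2. That double bond is drawn cis, with the aryl ring on C4 and the methylene carbon C8 on C2. C8 has two hydrogens and no other substituent, and its bond to the azide runs through N6. N9 is the central azide nitrogen, with the formal positive charge, and N7 is the terminal one, with the formal negative charge. Counting along the chain from C4 to N7 gives six atoms: C4, C2, C8, N6, N9, N7.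

Right side: one molecule again, an isomer of the left one, and now a secondary benzylic azide. The new bond N7-C4 ties the nitrogen that was terminal to the benzylic carbon. N6-C8 is lost, and N6 is now the terminal nitrogen, with the formal negative charge. C2-C4 drops to a single bond and C8-C2 rises to a double bond, which makes C2 and C8 a vinyl group on C4, with C8 as its methylene end. C4 is a stereocentre in the product, drawn as one configuration.

A single level serves throughout, B3LYP-D3(BJ)/def2-SVP in the gas phase, for geometries and harmonic frequencies too; the two reaction energies told here are taken between the reactant and the product, each at its lowest located minimum, as the product side's energy less the reactant side's; throughout this class one molecule becomes another.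

This step has an electronic reaction energy of 3.1 kcal/mol; with zero-point energy it stands at 2.4 kcal/mol: a correction of -0.7 kcal/mol.

Zero-point energy is what vibrations hold even at absolute zero; the number of molecules stays the same, so no free motion is traded for vibration: the correction comes from vibrations that have grown stiffer or softer.

For the 14,077 computed steps of whatever class in which one molecule becomes another, the largest with 26 non-hydrogen atoms, the middle one of the corrections is 0.0 kcal/mol; four in five stay between -0.9 kcal/mol and +1.8 kcal/mol; so a step of no known class is estimated by its electronic reaction energy unchanged, with 1.8 kcal/mol as the margin.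

The 108 steps counted for this class have their median correction at -0.5 kcal/mol, and four in five of the corrections lie between -0.9 kcal/mol and -0.3 kcal/mol; this step's own correction lies inside that range.

The reaction energy with zero-point energy of a further step of this class is estimated by its electronic reaction energy less 0.5 kcal/mol, the margin being 0.4 kcal/mol, that range's farthest reach from its median; what the margin covers is the correction's spread, not the error of a reaction energy.

Here the rule by the count of molecules leaves 3.1 kcal/mol as it stands, and the calculation gives 2.4 kcal/mol: a gap of 0.7 kcal/mol, inside that rule's margin of 1.8 kcal/mol.

The class's rule, worked likewise: 3.1 kcal/mol less 0.5 kcal/mol gives 2.6 kcal/mol, 0.2 kcal/mol from the computed 2.4 kcal/mol, inside the class's margin of 0.4 kcal/mol; on this step the class's rule is the closer of the two.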